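Reading `CC[C:7](C)=[N+:8]=[N-:6].N#CC[CH:3]=[CH2:5]>>CC[C@@:7]1(C)[N:8]=[N:6][CH2:5][C@H:3]1CC#N`, four bonds are at stake: C7-C3 forms, N6-C5 forms, C7-N8 drops to a single bond and C3-C5 drops to a single bond. No pair of atoms comes apart as drawn: each of the two old links stays as a single bond in the product. The diazo compound `CC[C:7](C)=[N+:8]=[N-:6]` supplies a chain of three atoms, C7, N8 and N6, with a formal positive charge on N8 and a formal negative charge on N6. C7 carries a methyl and an ethyl group and is double-bonded to N8, and N8 is double-bonded to N6 as drawn. The alkene `N#CC[CH:3]=[CH2:5]` supplies C3 and C5: C3 bears one hydrogen and a methylene that leads to the cyano group, and C5 is the terminal methylene end. The drawing fixes the pairing of the two ends of the chain with the two alkene carbons: the substituted carbon C7 joins the substituted carbon C3, and the terminal nitrogen N6 joins the terminal carbon C5. Closing both links gives `CC[C@@:7]1(C)[N:8]=[N:6][CH2:5][C@H:3]1CC#N`, a five-membered ring of three carbons and two nitrogens, running C7, N8, N6, C5, C3 and back to C7. N8 and N6 stay doubly bonded to each other in the ring, and the formal charges of the starting chain are gone. C7 now carries the methyl group, the ethyl group, N8 and C3, while C3 carries hydrogen, the cyano-bearing methylene, C5 and C7, and the product is drawn with a defined configuration at both. The cyano group and its methylene stand outside the ring, and none of the four changes touches them. The structures leave one question: how high is the barrier of this step?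

Each number in a solvent rests on single points at the gas-phase geometries, in electronic energy at B3LYP-D3(BJ)/def2-SVP, and is set against the gas phase; the barrier is counted from the complex of the two partners; up to 0.5 kcal/mol counts as about the same. The calculation gives this step a barrier of 16.2 kcal/mol in the gas phase. For acetonitrile, the conductor-like model lowers the barrier by 0.5 kcal/mol; SMD lowers it by 0.3 kcal/mol: both count as about the same as in the gas phase. For toluene, the conductor-like model lowers the barrier by 0.2 kcal/mol; SMD raises it by 0.2 kcal/mol: both count as about the same as in the gas phase. In the conductor-like model the barrier comes out about the same in acetonitrile and in toluene: 0.3 kcal/mol apart. One saddle point lies between the two partners and the ring, with C7-C3 and N6-C5 as its new bonds. Charges are IAO charges. The labelled atoms are C7, N8 and N6 of the diazo chain and C3 and C5 of the alkene, and at them C7-C3 forms, N6-C5 forms, C7-N8 drops to a single bond and C3-C5 drops to a single bond. Signs aside, the labelled atoms bear 0.15 e less charge at the transition state than at the reactant end of the path. Of every 100 steps computed alike whose labelled atoms bear over 0.10 e less charge, signs aside, at the transition state, acetonitrile in the conductor-like model lowers the barrier in 31, leaves it about the same in 35 and raises it in 34: this step is one of the 35 with about the same barrier; in SMD acetonitrile leaves this step's barrier about the same.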